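`[CoH:1]<-1(<-[C-]#[O+])(<-[C-:4]#[O+])(<-[CH2:5]=[CH:2]1C[C@@]1(CC=C)C(OC[C@H]1NCc1ccccc1)=O)<-[C-]#[O+]`

The lactone ring stays the same on both sides of this step, and it keeps its allyl group, its benzylamino group and the methylene tether that runs from the ring to C2. Here is the step on the board: `[CoH:1]<-1(<-[C-]#[O+])(<-[C-:4]#[O+])(<-[CH2:5]=[CH:2]1C[C@@]1(CC=C)C(OC[C@H]1NCc1ccccc1)=O)<-[C-]#[O+]>>[Co:1](<-[C-:4]#[O+])(<-[C-]#[O+])(<-[C-]#[O+])[C@@H:2]([CH3:5])C[C@@]1([C@H](NCc2ccccc2)COC1=O)CC=C`. In kind, the step is an insertion of an alkene into a cobalt-hydrogen bond that gives the branched alkyl. We start at the metal and read what it carries: the hydride H1, the terminal alkene C2-C5 held side-on, and carbon monoxide at the remaining sites. At the start Co1 holds three carbon monoxide ligands. Behind both energies and geometries stands OrbMol v2 (a neural network potential); OrbMol v2 approximates ωB97M-V/def2-TZVPD, and a small network taught at that level on like steps corrected both geometries and energies. Now we look at the atoms that move. On the right of the drawing, C2 is a ring-tethered carbon bonded to Co1, and C5 has become a methyl group at the end of the new alkyl. C5-H1 forms while Co1-H1 and Co1-C5 turn into an agostic contact.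

The drawing leaves several things open, and we write them up as questions. How does the alkene sit against the hydride at the outset? Where does C4 stand on the metal at each end of the step? What becomes of H1 and C5 once they are bonded to each other? How far has H1 travelled at the top, and what do the angles there look like?

We take them in turn. The alkene starts lined up with the bond from Co1 to H1. At the start C4 stands opposite H1 on Co1, and at the end it stands beside H1. It is not drawn, but at the end H1 and C5 are still held by Co1, an agostic contact. We follow H1 first. C5-H1 is 1.61 Å at the top and 1.17 Å at the finish. Co1-H1 runs from 1.48 Å at the outset to 1.50 Å at the top and to 1.73 Å at the finish. Next we follow the carbons. At the top Co1-C5 stands at 2.12 Å; it is 2.20 Å at the outset and 2.19 Å at the finish. C2-C5 is 1.40 Å at the top, against 1.36 Å at the outset and 1.50 Å at the finish. Co1-C2 passes from 2.09 Å at the top to 1.97 Å at the finish. We finish the geometry with the angles. At the top the angle C2-Co1-H1 comes to 88°, and the angle Co1-H1-C5 measures 86° at the top.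

Now we turn to the energies. Barriers count from the starting minimum, in gas-phase electronic energy. The insertion crosses a 1.9 kcal/mol barrier. The barrier belongs to a single initial conformer. We then put the two minima side by side on the board. The second minimum sits 5.1 kcal/mol below the first. In one direction, forward or back, the barrier lies near the method's error. Electronic energies include no zero-point energy, and a hydrogen moves in this step. The complex was computed as a singlet throughout. One arrangement of the ligands was computed. No other reactive group of the molecule was tested. This is one step of the cycle, from a complex treated as already formed. Which carbon ends on cobalt was set by the drawing and not found by the calculation.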